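The case is drawn as `C[O-:8].C[CH2:9][Br:3]>>C[O:8][CH2:9]C.[Br-:3]`. In `C[O-:8]` the oxygen O8 carries the formal negative charge and has one methyl group as its only neighbour. In `C[CH2:9][Br:3]` the carbon C9 is a methylene carbon: it holds two hydrogen atoms, one methyl group and the bromine Br3. The products are the ether `C[CH2:9][O:8]C` and the free bromide ion `[Br-:3]`, so the negative charge ends on the halogen. Two bonds change. O8-C9 forms, and C9-Br3 breaks. No other bond of either partner is drawn differently on the two sides of the arrow, and no ring is involved.

The drawing leaves several things open. Does the exchange at C9 pass through one stage or through several? Where along the path does the transition state lie? How high is the barrier, and does a second level of theory give another value for it? And how far has each of the two bonds come at a given point of the path?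

Two conventions are needed for what comes next. On energies, unless something else is named, an energy here is an electronic energy at B3LYP-D3(BJ)/ma-def2-SVP (with p functions on hydrogen) in a conductor-like polarizable continuum model of acetonitrile, and a barrier is counted from the complex of the two partners; the geometries were optimised in that medium too. On the description of bonding, bond orders are Wiberg bond orders in the IAO basis and charges are IAO charges.

As to the shape of the path, along the path the bonds change in one stage. The walk from the reactant end begins with the distance between the oxygen and the methylene carbon, and with the state of the bond to bromine: at 3% of the stretch of the path in which the bonds change the electronic energy at B3LYP-D3(BJ)/ma-def2-SVP (with p functions on hydrogen) in a conductor-like polarizable continuum model of acetonitrile is 2.8 kcal/mol above the complex of the two partners, with O8-C9 at 2.72 Å (bond order 0.05), C9-Br3 at 2.05 Å (0.88).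

The next thing to look for is the highest point of the energy profile. In the calculation, the transition state lies at 31% of the stretch of the path in which the bonds change, and judged by how far the bond changes have come, the transition state is early. The climb to it comes out as a 5.4 kcal/mol barrier in electronic energy above the complex of the two partners at B3LYP-D3(BJ)/ma-def2-SVP (with p functions on hydrogen) in a conductor-like polarizable continuum model of acetonitrile. A single-point energy on the same geometries yields a 6.5 kcal/mol barrier in electronic energy above the complex of the two partners at ωB97M-V/def2-TZVP//B3LYP-D3(BJ)/ma-def2-SVP (with p functions on hydrogen) in a conductor-like polarizable continuum model of acetonitrile.

What remains is the state of the two bonds beyond the saddle point. Each bond has a mark of its own on the path. For the bond to oxygen, O8-C9 reaches half of its change at 54% of the stretch of the path in which the bonds change; for the bond to bromine, C9-Br3 reaches half of its change at 43% of that stretch. A point of the path lying between these two marks allows the two bond orders at C9 to be read side by side, along with the two distances and the energy that belongs to them: at 51% of the stretch of the path in which the bonds change the electronic energy at B3LYP-D3(BJ)/ma-def2-SVP (with p functions on hydrogen) in a conductor-like polarizable continuum model of acetonitrile is 1.8 kcal/mol above the complex of the two partners, with O8-C9 at 2.14 Å (bond order 0.43), C9-Br3 at 2.48 Å (0.37).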